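`c1ccc([C@H:6]([F:5])[CH2:3][SiH3:2])nc1>>[F:5][SiH3:2].c1ccc([CH:6]=[CH2:3])nc1`

`Fc1ccccc1[C@@H:6]([F:5])[CH2:3][SiH3:2]>>Fc1ccccc1[CH:6]=[CH2:3].[F:5][SiH3:2]`

Taken from left to right as drawn, the one reaction is a four-centre beta-elimination of a 2-substituted ethylsilane and so is the other.

Both reactions share one working end: a two-carbon chain in which C6 carries F5 and a hydrogen, and C3, a methylene carbon, carries Si2 with its three hydrogens. In the 2-pyridyl member and the 2-fluorophenyl member alike, one molecule stands on the left-hand side and two stand on the right-hand side. One of these two is the silane in which Si2 holds F5 and three hydrogens. The other is an alkene with a ring on C6. The right-hand side has one bond that the left-hand side lacks, Si2-F5. Two bonds are gone, Si2-C3 and C6-F5. C3-C6 rises to a double bond.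

The one changed group is the ring on C6. The 2-pyridyl member has a six-membered ring with one nitrogen, joined to C6 through the ring carbon next to that nitrogen. The 2-fluorophenyl member has an all-carbon six-membered ring, and the ring carbon next to the one joined to C6 bears a fluorine. On both sides of each reaction the ring sits directly on C6, an atom whose bonds change. One ring atom stands between C6 and the nitrogen, and two stand between C6 and the ring fluorine.

Neither the level nor the medium changes: each number is a reaction energy at B3LYP-D3(BJ)/def2-SVP in the gas phase; neither kind of energy has structures of its own: structures and harmonic frequencies are those of B3LYP-D3(BJ)/def2-SVP; which member has the lower, that is the more negative, reaction energy is said only for differences above 1.0 kcal/mol; one definition serves both members: right-hand side less left-hand side, taken between the separate, relaxed molecules of the two sides; each free energy is that of ideal gases at 1 atm and 298.15 K; both reactions split one molecule into two; the entropy gained with the new free motion enters only the free energy, with a minus sign.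

Taken in electronic energy, the reaction energy is -7.3 kcal/mol in the 2-pyridyl member's case and -8.5 kcal/mol in the 2-fluorophenyl member's: a difference of 1.2 kcal/mol, and the 2-fluorophenyl member lies lower.

The 2-pyridyl member's reaction energy in free energy amounts to -20.8 kcal/mol, the 2-fluorophenyl member's to -22.6 kcal/mol; the 2-fluorophenyl member's reaction energy is the lower of the two, by 1.8 kcal/mol.

The difference, the 2-fluorophenyl member's reaction energy less the 2-pyridyl member's, is what a formal exchange would cost or give: the 2-fluorophenyl member's reaction forwards together with the 2-pyridyl member's backwards.

The 2-pyridyl member's reaction energy shifts by -13.5 kcal/mol between electronic energy and free energy; the 2-fluorophenyl member's shifts by -14.1 kcal/mol; the difference was -1.2 kcal/mol and becomes -1.8 kcal/mol: a change of 0.6 kcal/mol.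

For 104 pairs from 88 reactions of the class, a pair's difference changes by a median of 0.4 kcal/mol, against 13.4 kcal/mol for a reaction energy alone, both as sizes; in eight pairs out of ten the change is 0.7 kcal/mol or less; of 73 pairs with a lower member in electronic energy, that member is still the lower in free energy in 70, the other one in none, and the call is too close in 3; this pair was itself counted.

In the case of one more pair from this class, take the difference as it stands in electronic energy and use that value in free energy: eight pairs out of ten stay within 0.7 kcal/mol; the ranking is kept in 70 of 73 ranked pairs; for a single reaction energy the median shift is 13.4 kcal/mol, two times the difference's 0.4 kcal/mol or more; whether the harmonic treatment is right in itself, these counts do not say.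

This pair's own difference changes by 0.6 kcal/mol between the two settings, within the rule's 0.7 kcal/mol; the 2-fluorophenyl member stays the lower member, in electronic energy and in free energy.

How often such an estimate holds was counted on some computed cases of the class; for further cases it may hold less often.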